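Which bonds are made and broken between the labelled atoms in `Br/[CH:5]=[CH:7]/COC/[CH:1]=[CH:3]/[CH:2]=[CH2:4]>>Br[C@@H:5]1[CH2:4][CH:2]=[CH:3][C@@H:1]2COC[C@H:7]21`? The step drawn here, read from left to right, is an intramolecular Diels-Alder reaction.

The bonds to be made are C4-C5 and C1-C7. The other changes lie in bond order: C2-C4 drops to a single bond, C1-C3 drops to a single bond, C5-C7 drops to a single bond, and C2-C3 rises to a double bond. No bond between two atoms is lost outright.

The reactant is a single open chain that carries both reacting units. The diene is the run of four carbons C1, C3, C2 and C4, with double bonds at C1-C3 and C2-C4 and a single bond at C2-C3. C4 is a methylene end and bears two hydrogens. C2 and C3 each bear one hydrogen. C1 bears one hydrogen and one end of the tether. The second unit is the double bond C5-C7. C5 bears one bromine atom and one hydrogen, and C7 bears one hydrogen and the other end of the tether. The tether runs from C7 through a methylene carbon, an oxygen atom and a second methylene carbon to C1. Three atoms thus link the two units.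

In the product a new six-membered ring of C1, C3, C2, C4, C5 and C7 carries its one double bond at C2-C3. A new five-membered ring of C1, C7, the two methylene carbons and the oxygen atom shares the C1-C7 bond with it. C5 now bears bromine and hydrogen, and C4 bears two hydrogens.

Electronic energies in the gas phase, barriers from the reactant at its lowest located minimum; both levels on geometries from B3LYP-D3(BJ)/def2-SVP. From B3LYP/def2-SVP to B3LYP-D3(BJ)/def2-SVP this step's barrier goes from 31.6 kcal/mol to 25.8 kcal/mol: by -5.8 kcal/mol. That move has a median of -7.3 kcal/mol in its class (329 steps computed alike) and runs from -9.0 kcal/mol to -4.6 kcal/mol in eight of ten: this step lies inside that span. The barrier at B3LYP/def2-SVP with the class's median added came within 2.7 kcal/mol of the barrier at B3LYP-D3(BJ)/def2-SVP in eight of ten or more of these steps: allow for as much on a next step of the class. On this step itself 31.6 kcal/mol with the median added gives 24.3 kcal/mol, 1.5 kcal/mol from the 25.8 kcal/mol at B3LYP-D3(BJ)/def2-SVP: within that allowance.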